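`FC(F)[C:7]#[N+:4][S-:1].C/[CH:6]=[N:5]/C`

One group changes, and I start with it: the hydrogen on C7 is replaced by a difluoromethyl group. Everything else stays as it is. The difluoromethyl member is `FC(F)[C:7]#[N+:4][S-:1].C/[CH:6]=[N:5]/C>>C[C@@H:6]1[S:1][N:4]=[C:7](C(F)F)[N:5]1C`. The hydrogen member is `[CH:7]#[N+:4][S-:1].C/[CH:6]=[N:5]/C>>C[C@@H:6]1[S:1][N:4]=[CH:7][N:5]1C`.

I read the atoms off. Both members share the partner `C/[CH:6]=[N:5]/C`, with its double bond N5-C6. The other reactant holds the chain C7, N4, S1, with the positive charge drawn on N4 and the negative charge on S1. Two bonds form: C7-N5 and S1-C6. N5-C6 drops to a single bond. C7-N4 is drawn triple in the reactant and double in the product. A five-membered ring closes.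

Where does the change sit? The group is attached directly to C7, and C7 gains a bond in this step. The change stands on a reacting atom. S1 lies two bonds away from C7 in the reactant.

Three questions, then. What does this group do to the barrier? What happens at each forming bond? Where does the step end?

I take the barrier now, and I fix the convention for it. The level is ωB97M-V/def2-TZVP//B3LYP-D3(BJ)/def2-SVP in the gas phase and the energies are given in electronic energy, unless something else is named; a barrier is counted from the separated molecules. From the hydrogen member to the difluoromethyl member the barrier in electronic energy above the separated molecules at ωB97M-V/def2-TZVP//B3LYP-D3(BJ)/def2-SVP in the gas phase goes down by 4.1 kcal/mol, from 3.7 kcal/mol to -0.4 kcal/mol.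

Now the transition states, one bond at a time. The group is on C7. The bond to ask about is C7-N5, the one that joins C7 to the nitrogen of the partner. How far has it come in each member? Then S1-C6, at the other end of the forming ring: how far has that one come? And how evenly do the two bonds change? The bond orders are of Wiberg's kind, in the IAO basis, at B3LYP-D3(BJ)/def2-SVP. I set the two members side by side. The two members are about the same in the mean share of their change in bond order that the two forming bonds have made, the share of its change in bond order that C7-N5 has made, the share of its change in bond order that S1-C6 has made and the synchronicity, all at the transition state. The transition state is early in both members.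

Next, the end of the step. Where does each member land? The reaction energy in electronic energy between the separate, relaxed molecules of the two sides at ωB97M-V/def2-TZVP//B3LYP-D3(BJ)/def2-SVP in the gas phase for the difluoromethyl member, -55.5 kcal/mol, is lower than that for the hydrogen member, -49.0 kcal/mol.

How much hangs on the level? I look at the two barriers once more, from the calculation that supplied the geometries. The barrier in electronic energy above the separated molecules at B3LYP-D3(BJ)/def2-SVP in the gas phase for the difluoromethyl member, -4.3 kcal/mol, is lower than that for the hydrogen member, -0.1 kcal/mol.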